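`C/[N:6]=[CH:7]/[CH:1]=[C:3](/Cl)[CH3:8]>>C[NH:6]/[CH:7]=[CH:1]\[C:3](Cl)=[CH2:8]`

`C/[N:6]=[CH:7]/[CH:1]=[C:3](/[N+](=O)[O-])[CH3:8]>>C[NH:6]/[CH:7]=[CH:1]\[C:3]([N+](=O)[O-])=[CH2:8]`

One class holds both reactions shown: taken from left to right as drawn, either one is a [1,5] sigmatropic shift of hydrogen from a methyl group, cis to the imine carbon and facing the lone pair of nitrogen, to the nitrogen of a 1-azadiene, giving a dienamine.

The single change between the two structures is the group on C3: a chlorine atom in the chloro member, a nitro group in the nitro member. On the left-hand side of each reaction stands an azadiene, with C7-N6 and C3-C1 drawn double and C8 as a methyl group on C3. On the right-hand side stands a dienamine, in which N6 carries the former H8 and C8 is a methylene end. For both members, the right-hand side has the new bond H8-N6, and H8-C8 is lost. C8-C3 and C1-C7 rise to double bonds, while C3-C1 and C7-N6 drop to single bonds. On both sides of each reaction the changed group is bonded to C3, an atom of C8-C3 and C3-C1, so it stands on an atom whose bonds change, next to C8 and further off from N6.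

What is compared throughout is the reaction energy at B3LYP-D3(BJ)/def2-SVP in the gas phase; either member's reaction energy is a difference between the reactant and the product, each at its lowest located minimum: right-hand side less left-hand side; lower means more negative or less positive, and a lower member is named only where the two differ by more than 1.0 kcal/mol; neither kind of energy has structures of its own: structures and harmonic frequencies are those of B3LYP-D3(BJ)/def2-SVP; in the free energies the temperature is 298.15 K and each molecule is an ideal gas at 1 atm.

In electronic energy the reaction energy of the chloro member is 1.7 kcal/mol and that of the nitro member 2.7 kcal/mol; with a difference of 1.0 kcal/mol no lower member is named.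

The chloro member has a reaction energy of 1.9 kcal/mol in free energy, the nitro member one of 3.6 kcal/mol, so that the chloro member lies 1.7 kcal/mol lower.

The difference, the nitro member's reaction energy less the chloro member's, is what a formal exchange would cost or give: the nitro member's reaction forwards together with the chloro member's backwards.

The shifts from electronic energy to free energy are +0.2 kcal/mol (the chloro member) and +0.9 kcal/mol (the nitro member); with its sign, the difference is +1.0 kcal/mol before and +1.7 kcal/mol after the change, 0.7 kcal/mol apart.

For this class the count runs over 146 pairs, which draw on 120 reactions: signs aside, the median is 1.1 kcal/mol for a reaction energy's shift and 0.5 kcal/mol for a difference's change, and 0.9 kcal/mol bounds the change in eight pairs out of ten; a lower member can be named in electronic energy in 95 pairs: in free energy the same member is lower in 80, the other in none, and the call is too close in 15; this pair is one of the pairs counted for the class.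

Looking ahead to the next pair of this class, take the difference in free energy to be its value in electronic energy: within 0.9 kcal/mol of that value eight times out of ten; in 80 of the 95 ranked pairs the lower member stays the same; for a single reaction energy the median shift is 1.1 kcal/mol: at least twice a difference's 0.5 kcal/mol; what is measured is the change of the kind of energy, not the error of the harmonic treatment.

This pair's own difference changes by 0.7 kcal/mol between the two settings, within the rule's 0.9 kcal/mol; no ranking can be given in electronic energy; in free energy the chloro member is the lower.

How often such an estimate holds was counted on some computed cases of the class; for further cases it may hold less often.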